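Both paths start from the same two molecules and both end in a new carbon ring. The diene is `CS/[CH:3]=[CH:5]/[C:9](C)=[CH2:2]` and the alkyne is `C[C:8]#[C:4]C#N`. Read the diene along its chain: C2 is the bare methylene end, C9 beside it carries a methyl group, C5 carries one hydrogen, and C3 at the other end carries the methylthio group. Read the alkyne the same way: C8 carries a methyl group and C4 carries the cyano group. All these groups stay on their carbons on both paths.

Whichever way the pair lines up, C2 and C3 each take one alkyne carbon. A ring of six closes through C2, C9, C5, C3 and the two alkyne carbons. Two bonds form on each path. The rest of the change is shared as well: C9-C5 rises to a double bond, C2-C9 drops to a single bond, C5-C3 drops to a single bond, and C4-C8 drops to a double bond. The product ring has two double bonds, C9-C5 and C4-C8, and C3 is now a ring carbon with sulfur on it.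

The fork lies in the alkyne, whose two ends differ. Path 2 is drawn as `CS/[CH:3]=[CH:5]/[C:9](C)=[CH2:2].C[C:8]#[C:4]C#N>>CS[C@@H:3]1[CH:5]=[C:9](C)[CH2:2][C:4](C#N)=[C:8]1C`. Here C2-C4 forms and C3-C8 forms. The cyano-bearing carbon ends up joined to the methylene end, and the methyl-bearing alkyne carbon ends up beside the carbon with sulfur. Path 1 is drawn as `CS/[CH:3]=[CH:5]/[C:9](C)=[CH2:2].C[C:8]#[C:4]C#N>>CS[C@H:3]1[CH:5]=[C:9](C)[CH2:2][C:8](C)=[C:4]1C#N`. Here C2-C8 forms and C3-C4 forms. Now the cyano-bearing carbon is the one joined to the carbon with sulfur, and the methyl-bearing alkyne carbon meets the methylene end.

Three things are open. How high is the pass on each path, counted from the same two molecules? How far have the new bonds come at each transition state, and do the two bonds of a pair come along evenly? And does the way the alkyne is turned change the energy of the product ring?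

On each path the reacting atoms form a ring of six atoms at the transition state. A word on the yardstick for the new bonds: the bond orders are of Wiberg's kind, in the IAO basis, at B3LYP-D3(BJ)/def2-SVP. Take the pair of path 2: C2-C4 has made 33% of its change in bond order at the transition state of path 2, and C3-C8 has made 25% of its change in bond order. Now the other pairing: C2-C8 has made 44% of its change in bond order at the transition state of path 1, and C3-C4 has made 13% of its change in bond order.

With both transition states in view, the height of each pass comes next. Unless something else is named, an energy here is an electronic energy at ωB97M-V/def2-TZVP on geometries from B3LYP-D3(BJ)/def2-SVP in the gas phase and a barrier is counted from the separated molecules. From path 1 to path 2 the barrier in electronic energy above the separated molecules at ωB97M-V/def2-TZVP//B3LYP-D3(BJ)/def2-SVP in the gas phase goes up by 1.4 kcal/mol, from 20.8 kcal/mol to 22.2 kcal/mol. Path 1 is favoured over path 2, of the paths computed.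

What tells the two transition states apart? One measure is how evenly the two new bonds of a pair have come along. The synchronicity at the transition state of path 2, 0.88, is larger than that at the transition state of path 1, 0.45. In the pairing that joins the cyano-bearing carbon to C3, which of the two new bonds has come further? At the transition state of path 1, C3-C4 is less advanced than C2-C8.

How far has each pair come overall? The mean share of their change in bond order that the two forming bonds have made at the transition state of path 1, 28%, and that at the transition state of path 2, 29%, are about the same. Where do the saddle points stand on their paths? The transition state is early in both paths.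

Then the two product rings, with their substituents placed differently around the same six atoms' worth of skeleton. How do their energies compare? The reaction energy in electronic energy between the separate, relaxed molecules of the two sides at ωB97M-V/def2-TZVP//B3LYP-D3(BJ)/def2-SVP in the gas phase on path 1, -64.9 kcal/mol, and that on path 2, -65.5 kcal/mol, are about the same.

A last look at the two transition states: the barrier in electronic energy above the separated molecules at B3LYP-D3(BJ)/def2-SVP in the gas phase on path 2, 16.2 kcal/mol, is higher than that on path 1, 12.2 kcal/mol.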